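Which bonds have to be made and which broken, and between which labelled atoms, in `O=[C:7]=[CH:1]/[CH:6]=[C:2](/c1ccccc1)[CH:3]=[CH2:8]>>O=[C:7]1[CH2:8][CH:3]=[C:2](c2ccccc2)[CH:6]=[CH:1]1`?

As drawn, from left to right, this step is a six-electron ring closure of a dienylketene to a cyclohexa-2,4-dienone.

Start with the two ends of the chain. C7 is the ketene carbon: it carries the oxygen, has a double bond to C1 on its other side, and bears no hydrogen. C8 is the methylene end of the vinyl group, with two hydrogens and a double bond to C3. Between these ends the chain runs C7, C1, C6, C2, C3, C8, six carbons in a row. What stands on the atoms in between? C1, C6 and C3 carry one hydrogen each, and C2 carries the phenyl group and no hydrogen. Across the double bond between C6 and C2, as drawn, C1 and C3 stand cis, and the phenyl group stands trans to C1.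

Which bond is new? C7-C8 forms, and it is the one new bond of the step. Does any bond break outright? None does: every other change is a change of order along the chain. C7-C1 drops to a single bond. C1-C6 rises to a double bond. C6-C2 drops to a single bond. C2-C3 rises to a double bond. C3-C8 drops to a single bond. And the carbon-oxygen double bond at C7? It stands in both structures as drawn, and the phenyl group stays on C2.

What is new in the product? A six-membered ring of carbon atoms, closed by C7-C8, in which C7 is now a ketone carbon bonded to C1 and C8, and C8 is a ring methylene.

B3LYP-D3(BJ)/def2-SVP for energies, geometries and harmonic frequencies alike, an ideal gas at 298.15 K and 1 atm; in this class one molecule passes through the saddle point, and barriers count from the minimum at the reactant end of the path. A Gibbs free energy of activation adds to the electronic barrier the changes in zero-point energy, thermal enthalpy and, times minus the temperature, entropy. This reaction's barrier: 6.7 kcal/mol in electronic energy, 7.8 kcal/mol in free energy; the correction is +1.1 kcal/mol. One molecule keeps its translation and nearly all its rotation: the entropy term alone comes to +2.0 kcal/mol. Over 53 counted reactions of the class: a median of +1.0 kcal/mol, +0.6 kcal/mol to +1.2 kcal/mol for four in five; here it lies inside that range. What to try on a further reaction of the class: add 1.0 kcal/mol, allow a margin of 0.4 kcal/mol; at least four cases in five stayed inside that. Here: 6.7 kcal/mol plus 1.0 kcal/mol makes 7.7 kcal/mol, against 7.8 kcal/mol computed: 0.1 kcal/mol apart, inside the margin.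

How often such an estimate holds was counted on some computed cases of the class; for further cases it may hold less often.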